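Student: When someone quotes the barrier for this rearrangement, which number do they mean?

Tutor: Start with the drawn structures. The reactant is `COc1cccc(/[CH:4]=[CH:8]/[CH2:3][O:6][C:9]#[N:7])c1`. C4 carries the methoxy-substituted aryl ring and is double-bonded to C8. C8 is joined to the methylene carbon C3, and C3 bears the cyanate group through O6, with C9 and N7 beyond it. The product is `COc1cccc([C@@H:4]([CH:8]=[CH2:3])[N:7]=[C:9]=[O:6])c1`. To get there, N7-C4 forms and O6-C3 breaks. C3-C8 and O6-C9 rise to double bonds, while C8-C4 drops to a single bond and C9-N7 drops from a triple to a double bond. The reacting atoms close a ring of six atoms at the transition state, and nothing leaves the molecule.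

A forecaster who saw only the structures expected an easy shift. The forecaster reasoned that the allyl part would become cation-like and the cyanate part anion-like on the way. It reasoned that the aryl ring on C4, helped by its methoxy group, should stabilise that developing charge, but it was probably mistaken about the methoxy group, which is meta to the side chain and cannot donate to it by resonance. The forecaster thought the isocyanate arrangement would be the much more stable one, so the reaction should release energy. The forecaster argued that giving up the conjugation between ring and double bond should trim that release.

Now to the energies, and a convention is needed: energies are given in electronic energy at ωB97M-V/def2-TZVP//B3LYP-D3(BJ)/def2-SVP in the gas phase, unless something else is named, and a barrier is counted from the reactant at its lowest located minimum. For the climb to the saddle point the calculation finds a barrier in electronic energy above the reactant at its lowest located minimum at ωB97M-V/def2-TZVP//B3LYP-D3(BJ)/def2-SVP in the gas phase that comes to 17.6 kcal/mol. On the height of the climb, the blind forecast of 23.0 kcal/mol for the barrier in electronic energy above the reactant at its lowest located minimum at ωB97M-V/def2-TZVP//B3LYP-D3(BJ)/def2-SVP in the gas phase was 5.4 kcal/mol too high. The blind forecast of -17.0 kcal/mol for the reaction energy in electronic energy between the separate, relaxed molecules of the two sides at ωB97M-V/def2-TZVP//B3LYP-D3(BJ)/def2-SVP in the gas phase was 7.4 kcal/mol too high.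

Next, the starting point of the count. The path itself ends on the reactant side in a minimum, and counting from it gives a barrier in electronic energy above the minimum at the reactant end of the path at ωB97M-V/def2-TZVP//B3LYP-D3(BJ)/def2-SVP in the gas phase that comes to 17.6 kcal/mol.

Then the level of theory, on unchanged geometries: with the saddle point and the minima on both sides kept as optimised at B3LYP-D3(BJ)/def2-SVP, the barrier in electronic energy above the reactant at its lowest located minimum in the gas phase comes to 12.4 kcal/mol at B3LYP-D3(BJ)/def2-SVP, 21.8 kcal/mol at M06-2X/6-31G(d), 14.1 kcal/mol at PBE0-D3(BJ)/def2-TZVP, 16.4 kcal/mol at ωB97X-D/6-311+G(d,p) and 17.6 kcal/mol at ωB97M-V/def2-TZVP. Set against the geometry's own level, going from B3LYP-D3(BJ)/def2-SVP to M06-2X/6-31G(d)//B3LYP-D3(BJ)/def2-SVP, in electronic energy in the gas phase, raises the barrier, counted from the reactant at its lowest located minimum, by 9.4 kcal/mol. In the same way, going from B3LYP-D3(BJ)/def2-SVP to PBE0-D3(BJ)/def2-TZVP//B3LYP-D3(BJ)/def2-SVP, in electronic energy in the gas phase, raises the barrier, counted from the reactant at its lowest located minimum, by 1.7 kcal/mol, and going from B3LYP-D3(BJ)/def2-SVP to ωB97X-D/6-311+G(d,p)//B3LYP-D3(BJ)/def2-SVP, in electronic energy in the gas phase, raises the barrier, counted from the reactant at its lowest located minimum, by 4.0 kcal/mol.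

The medium remains. For acetonitrile, going from the gas phase to the SMD (solvation model based on density) continuum model of acetonitrile at B3LYP-D3(BJ)/def2-SVP, in electronic energy, lowers the barrier, counted from the reactant at its lowest located minimum, by 1.5 kcal/mol. For toluene, going from the gas phase to the SMD (solvation model based on density) continuum model of toluene at B3LYP-D3(BJ)/def2-SVP, in electronic energy, moves the barrier, counted from the reactant at its lowest located minimum, by 0.8 kcal/mol, which counts as about the same.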